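`O=[C:2]=[CH2:8].C[C:7](C)=[C:1]=O`

Which bonds have to be made and broken between C1, C2, C7 and C8 in `O=[C:2]=[CH2:8].C[C:7](C)=[C:1]=O>>C[C:7]1(C)[C:2](=O)[CH2:8][C:1]1=O`?

The step drawn here, read from left to right, is a [2+2] cycloaddition of two ketenes to a cyclobutane-1,3-dione.

What are the two molecules? One is the unsubstituted ketene: C2 carries the oxygen and is double-bonded to C8, a methylene end with two hydrogens. The other is a ketene in which C1 carries the oxygen and is double-bonded to C7, and C7 bears two methyl groups.

Which atoms join? Two new bonds form: C8-C1 joins the methylene end to the carbonyl carbon of the dimethyl ketene, and C2-C7 joins the carbonyl carbon of the unsubstituted ketene to the dimethyl carbon. C8-C2 and C7-C1 each drop to a single bond.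

What does the product look like? C7, C2, C8 and C1 make up a four-membered ring, in which C1 and C2 stand opposite each other, as do C7 and C8.

A barrier is counted from the separated molecules; every barrier here is an electronic energy at B3LYP-D3(BJ)/def2-SVP; the structures are the gas-phase ones throughout, and a solvent model is laid on them in single-point calculations.

This step has a barrier of 18.2 kcal/mol in the gas phase and one of 15.1 kcal/mol in a conductor-like polarizable continuum model of toluene: the change of medium shifts the barrier by -3.1 kcal/mol.

Taking the 51 counted steps of the class together, the shifts centre on a median of -2.5 kcal/mol, with eight of ten inside -3.5 kcal/mol to -1.7 kcal/mol; this step is one of the counted; it lies within that span.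

For a further step that belongs to this class, its barrier in the gas phase less 2.5 kcal/mol stands for the one in the conductor-like model of toluene; the margin on that is 1.0 kcal/mol (so far does the span reach from its median); the margin takes up the spread of the shift: how near a continuum model comes to a real solvent is another matter.

This step's barrier by the rule is 18.2 kcal/mol less 2.5 kcal/mol, which is 15.7 kcal/mol; computed in the conductor-like model of toluene, the barrier is 15.1 kcal/mol; the gap, 0.6 kcal/mol, lies inside the margin; without the 2.5 kcal/mol of the rule the gap is 3.1 kcal/mol.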